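Start with what you can read straight off the drawing: which groups sit on the reacting atoms, and which sit next to them. Here is the reaction: `O=[C:4]1[CH2:7][C@H:8](c2ccc(C(F)(F)F)cc2)[O:2]1>>O=[C:4]=[CH2:7].FC(F)(F)c1ccc([CH:8]=[O:2])cc1`. As drawn, from left to right, this step is a [2+2] cycloreversion of a beta-lactone to a ketene and a carbonyl compound.

What is the reactant? It is a four-membered ring of three carbons and one oxygen. C4 is the carbonyl carbon: it bears the exocyclic oxygen, which has no label, and it is bonded to the ring oxygen O2 and to C7. C7 is a methylene carbon, with two hydrogens, and it links C4 to C8. C8 carries one hydrogen and a phenyl ring, and that phenyl ring has a trifluoromethyl group para to C8. C8 is also the one stereocentre of the molecule. O2 links C8 back to C4.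

Which bonds change? Go round the ring and take the edges in turn. Two bonds break, C7-C8 and O2-C4, and they are opposite edges of the ring. The other two edges gain: C7-C4 rises to a double bond, and C8-O2 rises to a double bond. The phenyl ring and the trifluoromethyl group stand unchanged on both sides of the drawing.

What comes out? Two separate molecules, and the ring is gone. In the ketene `[CH2:7]=[C:4]=O`, C4 now bears a double bond to C7 beside its double bond to oxygen, and C7 is a methylene end. The aldehyde `[O:2]=[CH:8]c1ccc(C(F)(F)F)cc1` is new at C8, which now bears a double bond to O2 and is no longer a stereocentre.

Electronic energies in the gas phase, barriers from the reactant at its lowest located minimum; both levels on geometries from B3LYP-D3(BJ)/def2-SVP. 53.3 kcal/mol at M06-2X/def2-TZVP, 54.2 kcal/mol at ωB97M-V/def2-TZVP: this step's barrier moves by +0.9 kcal/mol between the two. For that change the class's median is +0.7 kcal/mol over 161 steps computed alike; eight of ten lie between +0.1 kcal/mol and +1.6 kcal/mol; this step lies inside that span. Add the class's median to a barrier at M06-2X/def2-TZVP: in eight of ten or more of these steps the sum lay within 0.9 kcal/mol of the barrier at ωB97M-V/def2-TZVP; on a next step of the class allow for as much. Held against this step: the sum, 54.0 kcal/mol, lies 0.2 kcal/mol from the barrier at ωB97M-V/def2-TZVP, 54.2 kcal/mol: inside the allowance.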